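`C[C:6]1=[C:2](c2c(F)c(F)c(F)c(F)c2F)[C@@H:7]2CC[C@H:1]1[C:8]2=[O:4]`

A methyl group sits on C6 and a pentafluorophenyl ring on C2, the two ends of a double bond. Next to them stand C1 and C7, ring carbons that each carry a bond to the carbonyl carbon C8, whose oxygen is O4. The step as drawn is `C[C:6]1=[C:2](c2c(F)c(F)c(F)c(F)c2F)[C@@H:7]2CC[C@H:1]1[C:8]2=[O:4]>>C[C:6]1=[CH:1]CC[CH:7]=[C:2]1c1c(F)c(F)c(F)c(F)c1F.[C-:8]#[O+:4]`. The step drawn here, read from left to right, is a cheletropic loss of carbon monoxide from a cyclic ketone to a diene. C7-C8 and C1-C8 break, C7-C2 and C6-C1 each rise to a double bond, and C2-C6 drops to a single bond.

How hard should that be? The forecaster reasoned that the one-carbon bridge puts the skeleton under tension, and that the departing bridge would release it. It reasoned that the developing diene would stay conjugated throughout the saddle point, and that the methyl and pentafluorophenyl groups would help slightly. It expected a barrier below that of the unsubstituted parent. The forecaster reasoned that two bonds under tension would be traded for a conjugated diene and the strong triple bond of carbon monoxide. It expected the products to lie below the reactant in electronic energy.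

What must be settled before any height is quoted? Barriers are counted from the reactant at its lowest located minimum; unless something else is named they are given in electronic energy, in the gas phase, at ωB97M-V/def2-TZVP//B3LYP-D3(BJ)/def2-SVP. The calculation gives a 40.3 kcal/mol barrier in electronic energy above the reactant at its lowest located minimum at ωB97M-V/def2-TZVP//B3LYP-D3(BJ)/def2-SVP in the gas phase. On that height, the blind forecast of 23.0 kcal/mol for the barrier in electronic energy above the reactant at its lowest located minimum at ωB97M-V/def2-TZVP//B3LYP-D3(BJ)/def2-SVP in the gas phase lies 17.3 kcal/mol under the calculated value.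

What does the same saddle point give in other kinds of energy? Zero-point energy is the vibrational energy that a molecule keeps even at absolute zero. Counting it leaves a 37.7 kcal/mol barrier in electronic energy with zero-point energy above the reactant at its lowest located minimum at ωB97M-V/def2-TZVP//B3LYP-D3(BJ)/def2-SVP in the gas phase. Enthalpy brings a 38.2 kcal/mol barrier in enthalpy above the reactant at its lowest located minimum at ωB97M-V/def2-TZVP//B3LYP-D3(BJ)/def2-SVP in the gas phase. The harmonic treatment of free energy gives a 36.7 kcal/mol barrier in free energy (harmonic, 1 atm) above the reactant at its lowest located minimum at ωB97M-V/def2-TZVP//B3LYP-D3(BJ)/def2-SVP in the gas phase. With the low modes treated after Grimme there stands a 37.1 kcal/mol barrier in free energy (low modes after Grimme, 1 atm) above the reactant at its lowest located minimum at ωB97M-V/def2-TZVP//B3LYP-D3(BJ)/def2-SVP in the gas phase. The standard state is one further choice, and the calculation has a 36.7 kcal/mol barrier in free energy (harmonic, 1 M) above the reactant at its lowest located minimum at ωB97M-V/def2-TZVP//B3LYP-D3(BJ)/def2-SVP in the gas phase and a 37.1 kcal/mol barrier in free energy (low modes after Grimme, 1 M) above the reactant at its lowest located minimum at ωB97M-V/def2-TZVP//B3LYP-D3(BJ)/def2-SVP in the gas phase.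

What happens when the structures stay put and the method changes? Keeping the structures of the saddle point and of the minima on both sides as B3LYP-D3(BJ)/def2-SVP gave them, the barrier in electronic energy above the reactant at its lowest located minimum in the gas phase is 37.3 kcal/mol at B3LYP-D3(BJ)/def2-SVP, 36.1 kcal/mol at B3LYP-D3(BJ)/6-31G(d), 38.1 kcal/mol at M06-2X/6-311+G(d,p), 44.9 kcal/mol at ωB97X-D/def2-SVP and 40.3 kcal/mol at ωB97M-V/def2-TZVP. How far does each method stand from the one that made the geometry? Set against B3LYP-D3(BJ)/def2-SVP, B3LYP-D3(BJ)/6-31G(d)//B3LYP-D3(BJ)/def2-SVP lowers the barrier, counted from the reactant at its lowest located minimum, by 1.2 kcal/mol, both in electronic energy in the gas phase. Set against B3LYP-D3(BJ)/def2-SVP, M06-2X/6-311+G(d,p)//B3LYP-D3(BJ)/def2-SVP moves the barrier, counted from the reactant at its lowest located minimum, by 0.8 kcal/mol, which counts as about the same, both in electronic energy in the gas phase. Set against B3LYP-D3(BJ)/def2-SVP, ωB97X-D/def2-SVP//B3LYP-D3(BJ)/def2-SVP raises the barrier, counted from the reactant at its lowest located minimum, by 7.6 kcal/mol, both in electronic energy in the gas phase.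

And a surrounding continuum? Going from the gas phase to a conductor-like polarizable continuum model of acetonitrile at B3LYP-D3(BJ)/def2-SVP, in electronic energy, raises the barrier, counted from the reactant at its lowest located minimum, by 1.8 kcal/mol, and going from the gas phase to the SMD (solvation model based on density) continuum model of acetonitrile at B3LYP-D3(BJ)/def2-SVP, in electronic energy, raises the barrier, counted from the reactant at its lowest located minimum, by 3.0 kcal/mol. Going from the gas phase to a conductor-like polarizable continuum model of toluene at B3LYP-D3(BJ)/def2-SVP, in electronic energy, moves the barrier, counted from the reactant at its lowest located minimum, by 1.0 kcal/mol, which counts as about the same, and going from the gas phase to the SMD (solvation model based on density) continuum model of toluene at B3LYP-D3(BJ)/def2-SVP, in electronic energy, raises the barrier, counted from the reactant at its lowest located minimum, by 2.3 kcal/mol.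

Where does the step lead? The step has a reaction energy in electronic energy between the minima at the two ends of the path at ωB97M-V/def2-TZVP//B3LYP-D3(BJ)/def2-SVP in the gas phase that comes to 7.8 kcal/mol. It also has a reaction energy in electronic energy between the minima at the two ends of the path at B3LYP-D3(BJ)/def2-SVP in the gas phase that comes to 10.3 kcal/mol. It likewise has a reaction energy in electronic energy between the separate, relaxed molecules of the two sides at ωB97M-V/def2-TZVP//B3LYP-D3(BJ)/def2-SVP in the gas phase that comes to 10.0 kcal/mol. The blind forecast of -17.0 kcal/mol for the reaction energy in electronic energy between the separate, relaxed molecules of the two sides at ωB97M-V/def2-TZVP//B3LYP-D3(BJ)/def2-SVP in the gas phase lies 27.0 kcal/mol under the calculated value.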